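The bonds to be made and broken are read from `CCC[C:3]([CH:9]=[CH2:8])=[N+:2]=[N-:1]>>CCC[C:3]1=[CH:9][CH2:8][N:1]=[N:2]1`. As drawn, from left to right, this step is a 1,5-electrocyclisation of a vinyldiazo compound to a 3H-pyrazole. C8-N1 is the one new bond, joining atoms that stand apart in the reactant, and no connection between atoms is lost. The reactant is an open-chain diazo compound, neutral overall, drawn with a positive formal charge on N2 and a negative formal charge on N1. Its vinyl group consists of C9 and C8, and its diazo unit consists of N2 and N1; both units are attached at C3. The product is a neutral five-membered ring with no formal charges, and C8-N1 closes this ring between the end of the vinyl group and the end of the diazo unit. C8-C9 drops to a single bond, and C9-C3 rises to a double bond. The carbon-nitrogen bond at C3 is drawn double in the reactant and single in the product. C8 is an unsubstituted methylene end with two hydrogens, N1 bears no hydrogen, and C3 carries a propyl chain. Throughout this class one molecule becomes another; a reaction energy here is the product side's energy less the reactant side's, taken between the reactant and the product, each at its lowest located minimum; geometries, harmonic frequencies and energies are all computed at B3LYP-D3(BJ)/def2-SVP in the gas phase; free energies are for ideal gases at 298.15 K, each species at 1 atm. For this step the calculation gives a reaction energy of -8.1 kcal/mol in electronic energy and of -6.3 kcal/mol in free energy: its correction is +1.8 kcal/mol. The entropy term alone comes to +1.4 kcal/mol: as many molecules leave as entered, and what changes is mostly vibration; the rest of the correction, +0.4 kcal/mol, is zero-point energy and thermal enthalpy. Over all 14,077 computed steps in which one molecule becomes another, whatever their class, none larger than 26 non-hydrogen atoms, the correction has a median of 0.0 kcal/mol, and four in five lie between -1.7 kcal/mol and +2.8 kcal/mol; a step of an unknown class can go by its electronic reaction energy alone, give or take 2.8 kcal/mol. Among 97 counted steps of this class the median correction is +1.8 kcal/mol; +1.0 kcal/mol to +2.4 kcal/mol holds four in five; this step lies inside that range. On a further step of the class the estimate of the reaction energy in free energy is its electronic reaction energy plus 1.8 kcal/mol, give or take 0.8 kcal/mol (how far that range reaches from its median); such a margin covers the correction alone and says nothing of how accurate either reaction energy is. Worked on this step, the rule by the count of molecules keeps -8.1 kcal/mol; computed: -6.3 kcal/mol; 1.8 kcal/mol apart, inside the count's margin of 2.8 kcal/mol. With the class's median, -8.1 kcal/mol plus 1.8 kcal/mol, the estimate for this step, -6.3 kcal/mol, meets the computed value to the tenth; the nearer estimate is the class's. On the same geometries the more reliable ωB97M-V/def2-TZVP gives this step an electronic reaction energy of -16.1 kcal/mol.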